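`c1ccc([N-:3][N+:1]#[CH:5])cc1.CS(=O)(=O)[C:8]#[N:6]`

A phenyl ring sits on N3 of one reactant and a methylsulfonyl group sits on C8 of the other: `c1ccc([N-:3][N+:1]#[CH:5])cc1.CS(=O)(=O)[C:8]#[N:6]>>CS(=O)(=O)[c:8]1[n:3](-c2ccccc2)[n:1][cH:5][n:6]1`. Partner A is `[CH:5]#[N+:1][N-:3]c1ccccc1`, which bears N1, N3 and C5, and partner B is `CS(=O)(=O)[C:8]#[N:6]`, which bears N6 and C8. In partner A, N3 bears a formal negative charge and N1 a formal positive charge, and N1 is triply bonded to C5, which carries one hydrogen. In partner B, C8 is triply bonded to N6, and the sulfonyl group is its only other neighbour. As drawn, from left to right, this step is a 1,3-dipolar cycloaddition of a nitrile imine to a nitrile.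

The product, `CS(=O)(=O)[c:8]1[n:6][cH:5][n:1][n:3]1-c1ccccc1`, contains a five-membered ring with three nitrogen atoms. The new bonds are C5-N6 and N3-C8, and no bond is drawn as breaking. The drawing pairs the nitrogen that bears the phenyl ring with the carbon that bears the sulfonyl group. Around the ring, N1 stands between N3 and C5, and N6 stands between C5 and C8. C5-N1 and N6-C8, both triple as drawn, become ring bonds. Several questions are open. How long are the two new bonds at the transition state? Has one of them come further than the other? Where does the transition state lie between reactants and product?

The saddle point, with a single imaginary frequency of 278i cm-1, shows lengths of 2.28 Å for C5-N6 and 2.20 Å for N3-C8 at the transition state. The finished ring has C5-N6 measuring 1.36 Å at the product end of the path and N3-C8 measuring 1.36 Å. In the imaginary mode, C5-N6 makes up 74% of the stretching of the two forming bonds in the imaginary mode. For the next measures of progress, by bond order is meant the Wiberg bond order in the IAO basis, by charge the IAO charge, at B3LYP-D3(BJ)/def2-SVP. The bond order of C5-N6 at the transition state, 0.21, and that of N3-C8, 0.24, are about the same. The two drawn triple bonds appear as C5-N1 with a bond order of 2.16 at the transition state and N6-C8 with a bond order of 2.63. The two forming bonds have made 16% of their change in bond order on average. At the transition state, N3-C8 and C5-N6 are about equally far along. The transition state is early. Along the path the bonds change in one stage.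

Which partner gives electrons to the other? The gap from the HOMO of partner A to the LUMO of partner B at B3LYP-D3(BJ)/def2-SVP, 4.6 eV, is smaller than the gap from the HOMO of partner B to the LUMO of partner A at B3LYP-D3(BJ)/def2-SVP, 7.7 eV. The atoms joined by the new bond at C5 offer a second view. Partner A has -0.18 e on C5 at the reactant end of the path and -0.07 e on C5 at the transition state. Partner B has -0.18 e on N6 at the reactant end of the path and -0.24 e on N6 at the transition state.

The question now turns to energies, and energies are given in free energy (low modes after Grimme, 1 atm) at ωB97M-V/def2-TZVP//B3LYP-D3(BJ)/def2-SVP in the gas phase, unless something else is named, and a barrier is counted from the separated molecules. What does it cost to bend each partner into shape? In the calculation, the electronic distortion energy of partner B at B3LYP-D3(BJ)/def2-SVP in the gas phase, 4.5 kcal/mol, is smaller than that of partner A, 10.4 kcal/mol. Once the two bent partners meet, they have an electronic interaction energy of -18.7 kcal/mol between the two distorted partners at the transition state at B3LYP-D3(BJ)/def2-SVP in the gas phase. How high is the climb to the saddle point? The calculation gives a barrier of 17.0 kcal/mol in free energy (low modes after Grimme, 1 atm) above the separated molecules at ωB97M-V/def2-TZVP//B3LYP-D3(BJ)/def2-SVP in the gas phase. Where does the step end? The closed ring stands at a reaction energy of -70.7 kcal/mol in free energy (low modes after Grimme, 1 atm) between the separate, relaxed molecules of the two sides at ωB97M-V/def2-TZVP//B3LYP-D3(BJ)/def2-SVP in the gas phase.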